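`CC(C)/[CH:4]=[S+:2]/[O-:8].C[C:6]#[C:7]CO`

The ring of atoms in which the bonds change has five members, C4, S2, O8, C7 and C6, and the reaction as drawn is `CC(C)/[CH:4]=[S+:2]/[O-:8].C[C:6]#[C:7]CO>>CC(C)[C@@H:4]1[S:2][O:8][C:7](CO)=[C:6]1C`.

As drawn, from left to right, this step is a 1,3-dipolar cycloaddition of a sulfine (a thiocarbonyl oxide) to an alkyne.

This sulfine has two forms, and this step starts from the one with the larger group on carbon across from the oxygen; its barrier and reaction energy count from that form alone.

What do the structures alone tell? Two bonds form, C4-C6 and O8-C7. C4 bears the isopropyl group. C6 bears the methyl group and C7 the hydroxymethyl group. C4-S2 drops to a single bond. C6-C7 is drawn triple on the left and double on the right. S2 carries a formal positive charge on the left and O8 a formal negative one, and the product is drawn with neither.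

How high is the saddle point on the way to this ring? Unless the sentence names something else, read every energy as electronic energy at ωB97M-V/def2-TZVP on geometries from B3LYP-D3(BJ)/def2-SVP in the gas phase and every barrier as measured from the separated molecules. For this saddle point the calculation arrives at an 18.9 kcal/mol barrier in electronic energy above the separated molecules at ωB97M-V/def2-TZVP//B3LYP-D3(BJ)/def2-SVP in the gas phase.

From which other point can the count start? The two partners also form a complex at the reactant end of the path. The same saddle point carries a 26.7 kcal/mol barrier in electronic energy above the complex of the two partners at ωB97M-V/def2-TZVP//B3LYP-D3(BJ)/def2-SVP in the gas phase.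

How far apart do these two starting points lie? Set side by side, counted from the complex of the two partners the barrier in electronic energy at B3LYP-D3(BJ)/def2-SVP in the gas phase is 12.8 kcal/mol higher than counted from the separated molecules. One caution: in a basis of this size each partner borrows the other's basis functions once the two are close, which lowers the complex and the transition state by a few kcal/mol against the separated molecules (basis-set superposition).

What happens to the height when the method changes and the structures stay as they are? On the geometries optimised at B3LYP-D3(BJ)/def2-SVP, the saddle point's and those of the minima on both sides, the barrier in electronic energy above the separated molecules in the gas phase comes to 6.0 kcal/mol at B3LYP-D3(BJ)/def2-SVP, 16.2 kcal/mol at B3LYP/6-31G(d), 10.1 kcal/mol at M06-2X/6-31G(d), 5.8 kcal/mol at PBE0-D3(BJ)/def2-SVP and 18.9 kcal/mol at ωB97M-V/def2-TZVP.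

How does each value compare with that of the level that supplied the geometries? For the first comparison, in electronic energy in the gas phase, the change from B3LYP-D3(BJ)/def2-SVP to B3LYP/6-31G(d)//B3LYP-D3(BJ)/def2-SVP raises the barrier, counted from the separated molecules, by 10.2 kcal/mol. For the second, in electronic energy in the gas phase, the change from B3LYP-D3(BJ)/def2-SVP to M06-2X/6-31G(d)//B3LYP-D3(BJ)/def2-SVP raises the barrier, counted from the separated molecules, by 4.1 kcal/mol. For the third, in electronic energy in the gas phase, the change from B3LYP-D3(BJ)/def2-SVP to PBE0-D3(BJ)/def2-SVP//B3LYP-D3(BJ)/def2-SVP moves the barrier, counted from the separated molecules, by 0.2 kcal/mol: the two values count as about the same.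

What does a continuum medium around the molecules do to the count? Four settings answer this, two for each solvent. Going from the gas phase to a conductor-like polarizable continuum model of toluene at B3LYP-D3(BJ)/def2-SVP, in electronic energy, raises the barrier, counted from the separated molecules, by 2.0 kcal/mol. Beside it, going from the gas phase to the SMD (solvation model based on density) continuum model of toluene at B3LYP-D3(BJ)/def2-SVP, in electronic energy, raises the barrier, counted from the separated molecules, by 2.4 kcal/mol. For the other solvent, going from the gas phase to a conductor-like polarizable continuum model of acetonitrile at B3LYP-D3(BJ)/def2-SVP, in electronic energy, raises the barrier, counted from the separated molecules, by 3.6 kcal/mol. Beside it, going from the gas phase to the SMD (solvation model based on density) continuum model of acetonitrile at B3LYP-D3(BJ)/def2-SVP, in electronic energy, raises the barrier, counted from the separated molecules, by 3.4 kcal/mol.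

Where does the step lead?

This step has a reaction energy that comes to -45.2 kcal/mol in electronic energy between the minima at the two ends of the path at ωB97M-V/def2-TZVP//B3LYP-D3(BJ)/def2-SVP in the gas phase.

The path has a reaction energy that comes to -52.7 kcal/mol in electronic energy between the minima at the two ends of the path at B3LYP-D3(BJ)/def2-SVP in the gas phase.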